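`CC(C)(C)[C+]([CH:6]=[CH2:7])[CH:1]=[CH2:5]>>CC(C)(C)C1=[CH:1][CH2:5][CH2:7][CH+:6]1` and `COc1ccc([C+]([CH:6]=[CH2:7])[CH:1]=[CH2:5])cc1>>COc1ccc(C2=[CH:1][CH2:5][CH2:7][CH+:6]2)cc1`.

Each of the two reactions drawn here, read from left to right, is a 4 pi electrocyclic ring closure of a pentadienyl cation.

The single change between the two structures is the group on the unlabelled middle carbon of the five-carbon chain: a tert-butyl group in the tert-butyl member, a 4-methoxyphenyl group in the 4-methoxyphenyl member. The tert-butyl group is joined to that carbon through its quaternary carbon; the 4-methoxyphenyl group is a benzene ring joined to it directly, with the methoxy group para to the point of attachment. In both reactants the middle carbon carries the formal positive charge and bears two vinyl arms, one made up of C1 and C5, the other of C6 and C7. The two terminal methylene carbons, C5 and C7, are the atoms that join: C7-C5 forms, the one new bond of each reaction. C1-C5 drops to a single bond, and C7-C6 drops to a single bond. The changed group stands on neither C5 nor C7: the middle carbon that holds it is bonded to C1 and C6, and lies two bonds from each end of the new bond. Each product is a five-membered carbon ring. The group stays on its carbon, which is now double-bonded to C1, and the formal positive charge stands on C6, its other ring neighbour, while C5 and C7 are adjacent methylene members of the ring.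

A barrier means, for both members, the height above the reactant at its lowest located minimum; electronic energy and the level B3LYP-D3(BJ)/def2-SVP apply to every barrier here; each structure is the one optimised in the gas phase, with the solvent model added by a single-point calculation; a gap is called only where it is larger than 1.0 kcal/mol. The tert-butyl member's barrier stands at 7.8 kcal/mol and the 4-methoxyphenyl member's at 18.9 kcal/mol in the gas phase; between the two lies a gap of 11.1 kcal/mol, the tert-butyl member being the lower. In a conductor-like polarizable continuum model of acetonitrile one finds a barrier of 5.7 kcal/mol for the tert-butyl member and of 14.2 kcal/mol for the 4-methoxyphenyl member: the two lie 8.5 kcal/mol apart, and the tert-butyl member has the lower barrier. With the change of medium the tert-butyl member's barrier moves by -2.1 kcal/mol and the 4-methoxyphenyl member's by -4.7 kcal/mol: the gap (the 4-methoxyphenyl member's barrier less the tert-butyl member's) goes from +11.1 kcal/mol to +8.5 kcal/mol and so moves by 2.6 kcal/mol. With 44 pairs of 31 reactions of this class counted, by size, the median move is 2.4 kcal/mol for a barrier and 1.4 kcal/mol for a gap, and eight gaps of ten move by 2.2 kcal/mol or less; 39 of the pairs have a gap that is called in the gas phase: in the conductor-like model of acetonitrile the order is kept in 34 of these, turned round in none and too close to call in 5; the count takes in this pair too. With a further pair of the class in view, take the gap in the gas phase as the estimate of the gap in the conductor-like model of acetonitrile, usually to within 2.2 kcal/mol; a barrier by itself moves by 2.4 kcal/mol in the median, more than a gap (1.4 kcal/mol) but less than twice as far; what is counted is what the change of medium does to a pair's gap, not the error of the continuum model. The gap of this pair moves by 2.6 kcal/mol, which lies beyond the 2.2 kcal/mol that covers eight cases of ten; the order of the two holds, with the tert-butyl member the lower in the gas phase as in the conductor-like model of acetonitrile.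

How often such an estimate holds was counted on some computed cases of the class; for further cases it may hold less often.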